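Bonds to make and break in `CC(Cl)=[C:6]=[O:8].O=[C:9]=[CH:7]Br>>C/C(Cl)=[C:6]1\[O:8][C:9](=O)[C@H:7]1Br`: C7-C6 and C9-O8 are the two that form, while C7-C9 and C6-O8 start out as double bonds and stay in the molecule as single bonds, so nothing is cut outright. As drawn, from left to right, this step is a [2+2] cycloaddition of two ketenes to a 4-alkylidene beta-lactone (the diketene type).

Take the left-hand molecule. It is a ketene with C6 as its central carbon, double-bonded on one side to O8 and on the other to an unlabelled carbon that carries a chlorine and a methyl group. The right-hand molecule is a ketene too. Its central carbon is C9, which holds a terminal oxygen with no label, and its outer carbon is C7, which bears one bromine and one hydrogen. Note the crossing of the partners: C7-C6 forms between a central carbon and an outer carbon, and C9-O8 forms between an oxygen and a central carbon. C6-O8 drops to a single bond, and C7-C9 drops to a single bond.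

What is new in the product is a ring of four atoms, running C6, O8, C9, C7. C6 now bears a double bond pointing out of that ring to the carbon with the chlorine and the methyl group, and the methyl group is drawn cis to O8. C9 now bears O8 and its unlabelled oxygen as a carbonyl, which makes the ring a cyclic ester. C7 now bears four single bonds and is drawn as one configuration of a stereocentre.

Gas phase, electronic energies, barriers from the separated molecules; the geometries come from B3LYP-D3(BJ)/def2-SVP. The barrier of this step: 14.2 kcal/mol at B3LYP-D3(BJ)/def2-SVP; 16.3 kcal/mol at ωB97M-V/def2-TZVP; the move, +2.1 kcal/mol. The class's own record, 266 steps computed alike: a median move of +2.4 kcal/mol, eight of ten from +0.7 kcal/mol to +3.4 kcal/mol: this step lies inside that span. The barrier at B3LYP-D3(BJ)/def2-SVP with the class's median added came within 1.7 kcal/mol of the barrier at ωB97M-V/def2-TZVP in eight of ten or more of these steps: allow for as much on a next step of the class. For this step too the sum came within the allowance: 16.6 kcal/mol, 0.3 kcal/mol from its barrier at ωB97M-V/def2-TZVP.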